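`Cl[c:1]1o[cH:2][cH:8][cH:6]1.c1cc(C[CH:4]=[O:9])co1`

Notes to self, starting from the drawing. Chlorine sits on C1, one of the two ring carbons bonded to the oxygen of the five-membered ring, and C2, the other one, carries only hydrogen. C6 is the ring neighbour of C1, and C8 is the ring neighbour of C2. In the other molecule, C4 is the aldehyde carbon and O9 is its oxygen. A methylene group links C4 to a second ring of the same kind.

The reaction as drawn: `Cl[c:1]1o[cH:2][cH:8][cH:6]1.c1cc(C[CH:4]=[O:9])co1>>Cl[C@@:1]12O[C@@H:2]([CH:8]=[CH:6]1)[O:9][C@@H:4]2Cc1ccoc1`

Two bonds form, C1-C4 and C2-O9. C1-C6, C8-C2 and C4-O9 each drop to a single bond, and C6-C8 rises to a double bond. The step drawn here, read from left to right, is a hetero-Diels-Alder reaction of a diene with a heterodienophile.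

The forecaster reasoned that the chlorinated ring would have to give up the stabilisation of its intact ring at the saddle point. The forecaster expected a poor orbital match from an unactivated aldehyde with a strong carbonyl pi bond. It reasoned that both features would make the step costly. It expected the two new sigma bonds to outweigh both losses and leave the product below the separated molecules.

Now for energies. What follows is electronic energy at ωB97M-V/def2-TZVP on geometries from B3LYP-D3(BJ)/def2-SVP in the gas phase, with each barrier counted from the separated molecules, wherever nothing else is named. The transition state computed for this step is the exo one. The calculation gives a 24.9 kcal/mol barrier in electronic energy above the separated molecules at ωB97M-V/def2-TZVP//B3LYP-D3(BJ)/def2-SVP in the gas phase. On the climb itself, the blind forecast of 29.0 kcal/mol for the barrier in electronic energy above the separated molecules at ωB97M-V/def2-TZVP//B3LYP-D3(BJ)/def2-SVP in the gas phase came out 4.1 kcal/mol too high.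

Next question: where does the count start? The minimum at the reactant end of the path is a zero of its own, and from there the same saddle point has a 31.0 kcal/mol barrier in electronic energy above the complex of the two partners at ωB97M-V/def2-TZVP//B3LYP-D3(BJ)/def2-SVP in the gas phase.

Now the gap between the two zeros. Counted from the complex of the two partners the barrier in electronic energy at B3LYP-D3(BJ)/def2-SVP in the gas phase is 8.4 kcal/mol higher than counted from the separated molecules. One caution: in a basis of this size each partner borrows the other's basis functions once the two are close, which lowers the complex and the transition state by a few kcal/mol against the separated molecules (basis-set superposition).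

Then the level of theory, with the structures kept as they are. One set of structures, the saddle point and the minima on both sides as optimised at B3LYP-D3(BJ)/def2-SVP, gives a barrier in electronic energy above the separated molecules in the gas phase of 22.5 kcal/mol at B3LYP-D3(BJ)/def2-SVP, 23.9 kcal/mol at M06-2X/6-311+G(d,p), 22.4 kcal/mol at M06-2X/6-31G(d) and 24.9 kcal/mol at ωB97M-V/def2-TZVP. Taking the shifts one at a time, in electronic energy in the gas phase, the change from B3LYP-D3(BJ)/def2-SVP to M06-2X/6-311+G(d,p)//B3LYP-D3(BJ)/def2-SVP raises the barrier, counted from the separated molecules, by 1.4 kcal/mol. Against the same reference, in electronic energy in the gas phase, the change from B3LYP-D3(BJ)/def2-SVP to M06-2X/6-31G(d)//B3LYP-D3(BJ)/def2-SVP moves the barrier, counted from the separated molecules, by 0.1 kcal/mol: the two values count as about the same.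

Continuum solvent comes last. For the polar medium, at B3LYP-D3(BJ)/def2-SVP, in electronic energy, a conductor-like polarizable continuum model of acetonitrile in place of the gas phase moves the barrier, counted from the separated molecules, by 0.4 kcal/mol: the two values count as about the same; likewise, at B3LYP-D3(BJ)/def2-SVP, in electronic energy, the SMD (solvation model based on density) continuum model of acetonitrile in place of the gas phase moves the barrier, counted from the separated molecules, by 0.4 kcal/mol: the two values count as about the same. For the other medium, at B3LYP-D3(BJ)/def2-SVP, in electronic energy, a conductor-like polarizable continuum model of toluene in place of the gas phase moves the barrier, counted from the separated molecules, by 0.2 kcal/mol: the two values count as about the same; likewise, at B3LYP-D3(BJ)/def2-SVP, in electronic energy, the SMD (solvation model based on density) continuum model of toluene in place of the gas phase moves the barrier, counted from the separated molecules, by 0.6 kcal/mol: the two values count as about the same.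

Finally, where the step leads. The path ends with a reaction energy of 5.6 kcal/mol in electronic energy between the minima at the two ends of the path at ωB97M-V/def2-TZVP//B3LYP-D3(BJ)/def2-SVP in the gas phase. The geometry's own method has a reaction energy of 11.8 kcal/mol in electronic energy between the minima at the two ends of the path at B3LYP-D3(BJ)/def2-SVP in the gas phase. The two sides also have a reaction energy of -1.4 kcal/mol in electronic energy between the separate, relaxed molecules of the two sides at ωB97M-V/def2-TZVP//B3LYP-D3(BJ)/def2-SVP in the gas phase. The blind forecast of -4.0 kcal/mol for the reaction energy in electronic energy between the separate, relaxed molecules of the two sides at ωB97M-V/def2-TZVP//B3LYP-D3(BJ)/def2-SVP in the gas phase came out 2.6 kcal/mol too low.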